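The forecaster thought at once of a methylene carbon handed from one oxygen to another. It reasoned that the oxygen left bare would close a small ring in the same step.

What do the drawn structures show? The reactant is `O[CH2:2][O:4]N[CH:1]=[O:6]` and the product is `O[CH2:2][O:6][CH:1]1N[O:4]1`. In the reactant C2 carries a hydroxyl group and is bonded to O4, which is bonded to the nitrogen. The nitrogen is bonded to C1, and C1 is doubly bonded to O6. In the product C2 is bonded to O6, and C1, the nitrogen and O4 make a ring of three atoms. So C2-O4 breaks, C2-O6 forms and C1-O4 forms. C1-O6 drops to a single bond. The reacting atoms C1, O4, C2 and O6 form a ring of four atoms at the transition state.

Where did the forecaster place the transition state? The forecaster reasoned that the product gives up the amide conjugation and trades a double bond for two single ones. It reasoned that the product also gains a small ring with a weak nitrogen-oxygen bond. The product should therefore lie above the reactant, and the transition state was expected to be late.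

Which lengths did it reach? The forecaster expected C1-O4 to be on the approach to a ring bond at the transition state. The forecaster pictured C2 held between the two oxygens with some cationic character, so that C2-O6 should be the longer of the two new bonds.

How high did it put the barrier? The forecaster judged that holding C2 between two oxygens while O4 bends toward C1 would be an awkward shape, and that the barrier would be high on that ground.

What does the saddle point look like in the calculation? It has lengths of 1.48 Å for C1-O4 and 2.28 Å for C2-O6 and 2.41 Å for C2-O4 at the transition state.

How far has each bond come? A word on the quantities: charges are IAO charges and bond orders are Wiberg bond orders in the IAO basis, at B3LYP-D3(BJ)/def2-SVP on the data set's geometries. The calculation gives a C1-O4 bond order of 0.76 at the transition state and a C2-O6 bond order of 0.28. For the breaking bond it gives a C2-O4 bond order of 0.17, and for the former carbonyl bond a C1-O6 bond order of 1.30. As shares of the change, C1-O4 has made 82% of its change in bond order, and C2-O6 has made 31% of its change in bond order. For the third bond, C2-O4 has made 82% of its change in bond order. Over all three, the three forming and breaking bonds have made 65% of their change in bond order on average.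

Where does the charge sit? The calculation puts a charge of 0.16 e on C2 and a charge of -0.61 e on O6.

What about the energies? The convention comes before them: unless something else is named, an energy here is an electronic energy at B3LYP-D3/TZVP in the gas phase, and a barrier is counted from the reactant as the data set optimised it on its own. The energies are the RGD1 data set's own, at B3LYP-D3/TZVP; the set assigned the saddle point to this reaction with a trained classifier and reports no path followed from it at a DFT level; bond orders and charges are ours, at B3LYP-D3(BJ)/def2-SVP on the data set's geometries. The calculation gives a 76.8 kcal/mol barrier in electronic energy at B3LYP-D3/TZVP in the gas phase (above the reactant as the data set optimised it on its own). Between the two sides it gives a reaction energy of 25.6 kcal/mol in electronic energy at B3LYP-D3/TZVP in the gas phase (between the molecules of the two sides, each as the data set optimised it on its own). For the way back it gives a reverse barrier of 51.2 kcal/mol in electronic energy at B3LYP-D3/TZVP in the gas phase (above the product as the data set optimised it on its own).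

What became of each guess? On the position of the saddle point: the blind forecast that the transition state would be late holds: the transition state is late. On the ring-closing bond: the blind forecast of 1.92 Å for C1-O4 at the transition state came out 0.44 Å too long. On the bond to the migrating carbon: the forecast of 2.02 Å for C2-O6 came out 0.26 Å too short. On the height: the blind forecast of 48.0 kcal/mol for the barrier in electronic energy at B3LYP-D3/TZVP in the gas phase (above the reactant as the data set optimised it on its own) came out 28.8 kcal/mol too low.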